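What can be read off the drawing before any number is asked for? The reactant `C[c:2]1[n:9][c:7](O)[nH][cH:1]1` is a five-membered ring. C7 carries the hydroxyl group and sits between N9 and the ring nitrogen that bears a hydrogen. C1 carries a hydrogen and is joined to that same nitrogen on one side and to C2 on the other. C2 carries the methyl group and is joined to N9. In the product `C[C:2]1=[N:9][C:7]2(O)N[CH:1]12` the C7-C1 bond forms across the ring. C1, C7 and the nitrogen with its hydrogen then make a three-membered ring, and C1, C2, N9 and C7 make a four-membered ring that shares the new edge. The one double bond left in the drawing lies between C2 and N9.

What would one expect from these structures alone? The forecaster reasoned that the stabilization of the conjugated ring would have to be given up entirely for two small fused rings. It thought that neither the methyl group nor the hydroxyl group could help the transition state in any specific way. On these arguments a costly climb was expected. The forecaster judged that the product should lie well above the reactant, so the transition state should look like the bicyclic product, a late one. It pictured ring closure as a single continuous motion, so the path would run in one stage.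

A sceptic needs conventions before trusting any figure. On the energies: barriers are counted from the minimum at the reactant end of the path; unless something else is named they are given in electronic energy, in the gas phase, at B3LYP-D3(BJ)/def2-SVP. On the bonds: bond orders are Wiberg bond orders in the IAO basis.

Where does the top of the path lie, and what does the new bond look like there? The thing to look at is the distance between the two carbons across the ring: at 38% of the stretch of the path in which the bonds change the electronic energy at B3LYP-D3(BJ)/def2-SVP in the gas phase is 96.8 kcal/mol above the minimum at the reactant end of the path, with C7-C1 at 1.74 Å (bond order 0.50). As to the place of the saddle, the transition state comes at 38% of the stretch of the path in which the bonds change. For the climb the calculation gives a barrier of 96.8 kcal/mol in electronic energy above the minimum at the reactant end of the path at B3LYP-D3(BJ)/def2-SVP in the gas phase. How much hangs on the method? The same geometries give a barrier of 90.8 kcal/mol in electronic energy above the minimum at the reactant end of the path at ωB97M-V/def2-TZVP//B3LYP-D3(BJ)/def2-SVP in the gas phase. As for the height, the blind forecast of 78.0 kcal/mol for the barrier in electronic energy above the minimum at the reactant end of the path at B3LYP-D3(BJ)/def2-SVP in the gas phase was 18.8 kcal/mol too low.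

How should the position of the saddle be judged? The blind forecast that the transition state would be late does not hold: judged by how far the bond changes have come, the transition state is central.

What remains is the product end, where the same carbon-carbon contact and the energy are the things to check: at 100% of the stretch of the path in which the bonds change the electronic energy at B3LYP-D3(BJ)/def2-SVP in the gas phase is 89.0 kcal/mol above the minimum at the reactant end of the path, with C7-C1 at 1.49 Å (bond order 0.88).

Is there any pause between these points? Concerning the course of the path, the blind forecast that the path would run in one stage holds: along the path the bonds change in one stage.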